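Start with what hangs on the atoms that will react. In `[O-:6][N+:3]#[C:1]Cl` the carbon C1 carries a chlorine and is bonded to N3. N3 bears a formal plus charge, and O6, bonded to it, bears a formal minus charge. The partner `[CH2:8]=[O:2]` has two hydrogens on C8, and O2 is held to that carbon by a double bond. Apart from hydrogens, then, the chlorine is the one substituent on any reacting atom. Drawn with labels, the step is `Cl[C:1]#[N+:3][O-:6].[CH2:8]=[O:2]>>Cl[C:1]1=[N:3][O:6][CH2:8][O:2]1`.

Reading across the arrow, C1-O2 and O6-C8 are the two new bonds. O2-C8 drops to a single bond, and C1-N3 drops to a double bond. The product `Cl[C:1]1=[N:3][O:6][CH2:8][O:2]1` is a five-membered ring, with the chlorine still on C1. The step drawn here, read from left to right, is a 1,3-dipolar cycloaddition of a nitrile oxide to a carbonyl group.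

Anyone planning this reaction asks a calculation for the height of the barrier. Yet one saddle point can be quoted as several different numbers, all correct. So the questions are plain ones. How high is the barrier in the reference setting? How far does that figure move when the same structures go to other methods? What does a surrounding solvent do to it? And where does the step end up?

A figure means little until its convention is agreed. Unless something else is named, an energy here is an electronic energy at ωB97M-V/def2-TZVP on geometries from B3LYP-D3(BJ)/def2-SVP in the gas phase, and a barrier is counted from the separated molecules. On that footing, the calculation gives a barrier in electronic energy above the separated molecules at ωB97M-V/def2-TZVP//B3LYP-D3(BJ)/def2-SVP in the gas phase that comes to 7.7 kcal/mol.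

Now for the method: keeping the structures of the saddle point and of the minima on both sides as B3LYP-D3(BJ)/def2-SVP gave them, the barrier in electronic energy above the separated molecules in the gas phase is 6.0 kcal/mol at B3LYP-D3(BJ)/def2-SVP, 3.7 kcal/mol at B3LYP-D3(BJ)/6-31G(d), 6.2 kcal/mol at PBE0-D3(BJ)/def2-SVP, 6.8 kcal/mol at PBE0-D3(BJ)/def2-TZVP and 7.7 kcal/mol at ωB97M-V/def2-TZVP. Each of these figures can be set against the one from the level that supplied the geometries. The first swap touches the basis set alone, and going from B3LYP-D3(BJ)/def2-SVP to B3LYP-D3(BJ)/6-31G(d)//B3LYP-D3(BJ)/def2-SVP, in electronic energy in the gas phase, lowers the barrier, counted from the separated molecules, by 2.3 kcal/mol. A change of functional comes next, and going from B3LYP-D3(BJ)/def2-SVP to PBE0-D3(BJ)/def2-SVP//B3LYP-D3(BJ)/def2-SVP, in electronic energy in the gas phase, moves the barrier, counted from the separated molecules, by 0.3 kcal/mol, which counts as about the same. With both functional and basis set swapped, going from B3LYP-D3(BJ)/def2-SVP to PBE0-D3(BJ)/def2-TZVP//B3LYP-D3(BJ)/def2-SVP, in electronic energy in the gas phase, moves the barrier, counted from the separated molecules, by 0.9 kcal/mol, which counts as about the same.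

Last comes the medium, tried in two solvents, each with two continuum models. In the first solvent, going from the gas phase to a conductor-like polarizable continuum model of acetonitrile at B3LYP-D3(BJ)/def2-SVP, in electronic energy, raises the barrier, counted from the separated molecules, by 2.8 kcal/mol. With its other model, going from the gas phase to the SMD (solvation model based on density) continuum model of acetonitrile at B3LYP-D3(BJ)/def2-SVP, in electronic energy, raises the barrier, counted from the separated molecules, by 1.5 kcal/mol. Turning to the second solvent, going from the gas phase to a conductor-like polarizable continuum model of toluene at B3LYP-D3(BJ)/def2-SVP, in electronic energy, raises the barrier, counted from the separated molecules, by 1.4 kcal/mol. With the other model once again, going from the gas phase to the SMD (solvation model based on density) continuum model of toluene at B3LYP-D3(BJ)/def2-SVP, in electronic energy, moves the barrier, counted from the separated molecules, by 0.7 kcal/mol, which counts as about the same.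

That leaves the end of the road, the closed ring. The calculation has a reaction energy of -36.9 kcal/mol in electronic energy between the minima at the two ends of the path at B3LYP-D3(BJ)/def2-SVP in the gas phase. The step shows a reaction energy of -46.3 kcal/mol in electronic energy between the minima at the two ends of the path at ωB97M-V/def2-TZVP//B3LYP-D3(BJ)/def2-SVP in the gas phase.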